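How high is the barrier for this one step, and what do its two changing bonds look like at the transition state? We put the reaction on the board: `N1CCNC1=C(c1c(C#N)c(c([c:5]([Cl:6])c1Cl)C#N)Cl)C(=O)C.[O-:2][c:9]1ccccc1>>c1(Cl)c(C(=C2NCCN2)C(=O)C)c(c(c(C#N)[c:5]1[O:2][c:9]1ccccc1)Cl)C#N.[Cl-:6]`. In kind, the step is an attack by an anionic nucleophile at an aromatic carbon that carries a halogen.

Reading across the arrow, we see that C5-O2 forms and C5-Cl6 breaks. O2 carries the formal negative charge of the phenoxide and is bonded to C9. Now we look at the surroundings of C5. It belongs to a six-membered ring in which every carbon bears a substituent. One neighbour of C5 bears a cyano group, the other bears a chlorine, and the carbon para to C5 bears the second cyano group. The remaining two ring carbons hold a third chlorine and a side chain: an acetyl group on a carbon that is double-bonded into a five-membered ring with two nitrogens.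

We begin with the two outer pictures. The reactant side has C5-Cl6 measuring 1.71 Å at the reactant end, and the product side has a C5-O2 separation of 1.36 Å in the path's last minimum. What lengths do we find between them? The computed saddle point has C5-O2 at 2.00 Å and C5-Cl6 at 1.73 Å at the transition state.

Let us turn to the electrons. GFN2-xTB supplied charges and Wiberg bond orders. What bond orders go with those lengths? The transition state carries a bond order of 0.31 for C5-O2 at the saddle point and a bond order of 0.99 for C5-Cl6. The bond from oxygen into the phenoxide ring also belongs on the board, with a bond order of 1.25 for C9-O2. Which partner gives electrons? The phenoxide has given up charge at the saddle point, and the substrate has taken up charge at the transition state.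

Now we come to the energies: gas-phase free energy (298 K, 1 atm, low modes after Grimme) is meant, counted from the complex of the two partners, where nothing else is named. The energies and geometries were obtained with the neural network potential OrbMol v2. How high is the step? We find a barrier of 3.7 kcal/mol. Where does it finish? For the whole step we write down a -39.6 kcal/mol reaction energy between the minima at either end, with the products together as one complex. The barrier comes from a single initial conformer. The potential mimics ωB97M-V in def2-TZVPD. A fit to DFT on steps of this kind lowered the energy of the saddle point by three tenths of a kcal/mol.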